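`CNC(=O)[C@H]1C[C@@H:8]2[CH:5]=[CH:7][C@@:3]1(C(=O)OC)[C:9](=O)[O:6]2`

Two bonds have to break here, C3-C9 and C8-O6, and the new double bonds come between atoms already joined. Take the reaction as drawn: `CNC(=O)[C@H]1C[C@@H:8]2[CH:5]=[CH:7][C@@:3]1(C(=O)OC)[C:9](=O)[O:6]2>>CNC(=O)[C@H]1C[CH:8]=[CH:5][CH:7]=[C:3]1C(=O)OC.O=[C:9]=[O:6]`. As drawn, from left to right, this step is a retro-Diels-Alder loss of carbon dioxide from the bicyclic adduct of a 2-pyrone and an alkene.

Read the left side with me. You have a six-membered carbon ring. C3 carries the methyl ester group, the ring carbon next to it carries the methylamide group, and C5 and C7 share the ring's double bond. A bridge of two atoms, C9 with its carbonyl oxygen and then O6, spans C3 and C8. When C3-C9 and C8-O6 break, C9 and O6 leave with that carbonyl oxygen as carbon dioxide, and O6-C9 gains double-bond character. In the ring, C7-C5 drops to a single bond, while C3-C7 and C5-C8 each rise to a double bond. The ring comes out as `CNC(=O)[C@H]1CC=CC=C1C(=O)OC`, and the carbon dioxide as `O=C=O`.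

Keep two things open for now: the timing of the two breaks and the place of the transition state. Barriers are counted from the minimum at the reactant end of the path; unless something else is named they are given in electronic energy, in the gas phase, at B3LYP-D3(BJ)/def2-SVP. Likewise, bond orders are Wiberg bond orders in the IAO basis and charges are IAO charges.

Now walk onto the path and look at C3-C9 and C8-O6: 4% into the stretch of the path in which the bonds change, the electronic energy at B3LYP-D3(BJ)/def2-SVP in the gas phase stands at 6.9 kcal/mol above the minimum at the reactant end of the path; C3-C9 is 1.56 Å long (bond order 0.88), C8-O6 is 1.63 Å long (0.80). Do these two bonds break together, or one after the other? Along the path C8-O6 changes before C3-C9. Where along the stretch does each bond reach the midpoint of its change? C8-O6 reaches half of its change at 40% of the stretch of the path in which the bonds change, while C3-C9 reaches half of its change at 56% of that stretch.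

Where does the transition state lie? The transition state comes at 51% of that stretch. And how high is it? The calculation gives a 28.7 kcal/mol barrier in electronic energy above the minimum at the reactant end of the path at B3LYP-D3(BJ)/def2-SVP in the gas phase. Beside that stands a 35.9 kcal/mol barrier in electronic energy above the minimum at the reactant end of the path at ωB97M-V/def2-TZVP//B3LYP-D3(BJ)/def2-SVP in the gas phase. Which of your two bonds has come further at that saddle? At the transition state, C3-C9 is less advanced than C8-O6. Is the saddle early, central or late? Judged by how far the bond changes have come at the transition state, 54% on average (under 40% early, over 60% late), the transition state is central; the per cent of the stretch says where it lies on the way, which is another measure. The path runs in one stage.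

Now take the far side of the saddle, and look at C3-C9 and C8-O6 once more: 97% into the stretch of the path in which the bonds change, the electronic energy at B3LYP-D3(BJ)/def2-SVP in the gas phase stands at 6.3 kcal/mol above the minimum at the reactant end of the path; C3-C9 is 2.38 Å long (bond order 0.08), C8-O6 is 2.42 Å long (0.03). Note that the point at 97% of that stretch is not the path's end: its energy stands 27.1 kcal/mol above the minimum at the product end of the path. The calculation finds a reaction energy in electronic energy between the minima at the two ends of the path at B3LYP-D3(BJ)/def2-SVP in the gas phase that comes to -20.8 kcal/mol.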